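`Br[c:9]1[cH:5][cH:1]o[cH:2]1.c1coc([C:7](c2ccco2)=[S:6])c1`

Two bonds have to be made, C2-C7 and C1-S6, and none has to be broken, in the reaction `Br[c:9]1[cH:5][cH:1]o[cH:2]1.c1coc([C:7](c2ccco2)=[S:6])c1>>Br[C:9]1=[CH:5][C@H:1]2O[C@@H:2]1[C:7](c1ccco1)(c1ccco1)[S:6]2`. The step drawn here, read from left to right, is a hetero-Diels-Alder reaction of a diene with a thiocarbonyl compound. The diene is the furan `Br[c:9]1[cH:5][cH:1]o[cH:2]1`, a five-membered ring in which the ring oxygen links C1 and C2, while C5 and C9 complete the ring on the other side. In a Kekulé drawing its diene runs C2, C9, C5, C1, with double bonds at C2-C9 and C5-C1. C1 and C2 are the two ends of this diene, and each bears one hydrogen. Bromine sits on C9, the neighbour of C2, and C5 bears a hydrogen. The thiocarbonyl compound is `[S:6]=[C:7](c1ccco1)c1ccco1`: C7 is doubly bonded to S6 and bears two furyl rings, each attached through the carbon next to its oxygen. As drawn, C7 joins the diene end beside the brominated carbon, and S6 joins the end beside C5. C7-S6 drops to a single bond, C2-C9 drops to a single bond, C5-C1 drops to a single bond and C9-C5 rises to a double bond. The product `Br[C:9]1=[CH:5][C@H:1]2O[C@@H:2]1[C:7](c1ccco1)(c1ccco1)[S:6]2` has a new six-membered ring of C1, C5, C9, C2, C7 and S6, spanned between C1 and C2 by the ring oxygen; C1 now bears sulfur, and C7 bears C2, sulfur and both furyl rings. Both barriers are electronic energies in the gas phase, counted from the separated molecules, on geometries from B3LYP-D3(BJ)/def2-SVP. -13.0 kcal/mol: by so much this step's barrier moves from B3LYP/def2-SVP, 25.0 kcal/mol, to B3LYP-D3(BJ)/def2-SVP, 12.0 kcal/mol. The moves of 148 steps computed alike in its class have the median -12.4 kcal/mol; eight of ten of those steps lie between -14.7 kcal/mol and -9.6 kcal/mol: this step lies inside that span. For a next step of this class computed alike, add the class's median to its barrier at B3LYP/def2-SVP and allow 2.8 kcal/mol either way for the barrier at B3LYP-D3(BJ)/def2-SVP: among the steps counted the allowance covered eight of ten or more. Taken as it is, this step's barrier at B3LYP/def2-SVP misses the one at B3LYP-D3(BJ)/def2-SVP by 13.0 kcal/mol; with the median added the sum reads 12.6 kcal/mol and misses by 0.6 kcal/mol: within the allowance. This step is one of the 148 steps counted.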